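`FC(F)(F)[C:3]#[N+:9][S-:1].CC[C:8]#[C:4]C(=O)OC`

A trifluoromethyl group sits on C3 of `FC(F)(F)[C:3]#[N+:9][S-:1]`; C3 is joined by a triple bond to N9, and N9, with a formal positive charge, carries S1, with a formal negative charge. In `CC[C:8]#[C:4]C(=O)OC` the triple bond links C8, which bears an ethyl group, to C4, which bears the methyl ester group. The whole change as drawn is `FC(F)(F)[C:3]#[N+:9][S-:1].CC[C:8]#[C:4]C(=O)OC>>CC[c:8]1[s:1][n:9][c:3](C(F)(F)F)[c:4]1C(=O)OC`. As drawn, from left to right, this step is a 1,3-dipolar cycloaddition of a nitrile sulfide to an alkyne.

Two new bonds form, C3-C4 and S1-C8, and the link between sulfur and nitrogen stays in place. The ring drawn on the right has five members. Going round it, the atoms run S1, N9, C3, C4, C8, and C8 closes back onto S1. The ethyl group on C8 thus stands next to S1, while the ester group on C4 stands next to C3 and its trifluoromethyl group. The ethyl, ester and trifluoromethyl groups all appear unchanged on the right. Each of the two drawn triple bonds, C3-N9 and C4-C8, becomes a ring bond.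

For the numbers here, what follows is electronic energy at B3LYP-D3(BJ)/def2-SVP in the gas phase wherever nothing else is named, with each barrier counted from the complex of the two partners. Throughout, by bond order is meant the Wiberg bond order in the IAO basis, by charge the IAO charge. The pairs of atoms to watch along the path are C3 with C4 and S1 with C8. In the calculation, at 1% of the stretch of the path in which the bonds change the electronic energy at B3LYP-D3(BJ)/def2-SVP in the gas phase is 7.8 kcal/mol above the complex of the two partners, with C3-C4 at 2.66 Å (bond order 0.06), S1-C8 at 3.00 Å (0.07).

Where does the transition state lie? The transition state lies at 21% of the stretch of the path in which the bonds change. Judged by how far the bond changes have come, the transition state is early. How high does it stand? The calculation finds a barrier of 10.5 kcal/mol in electronic energy above the complex of the two partners at B3LYP-D3(BJ)/def2-SVP in the gas phase. Beside it stands a barrier of 12.1 kcal/mol in electronic energy above the complex of the two partners at ωB97M-V/def2-TZVP//B3LYP-D3(BJ)/def2-SVP in the gas phase.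

Do C3-C4 and S1-C8 change together or one after the other? At the transition state, C3-C4 and S1-C8 are about equally far along. Where does each of the two bonds reach the midpoint of its change? C3-C4 reaches half of its change at 44% of the stretch of the path in which the bonds change, and S1-C8 reaches half of its change at 50% of that stretch. How many stages does the path pass through? The path runs in one stage.

Back at C3, C4, S1 and C8, at 97% of the stretch of the path in which the bonds change the electronic energy at B3LYP-D3(BJ)/def2-SVP in the gas phase is 62.1 kcal/mol below the complex of the two partners, with C3-C4 at 1.48 Å (bond order 1.17), S1-C8 at 1.85 Å (1.12). At 97% of that stretch the path is not yet at its end: the energy there lies 21.7 kcal/mol above the minimum at the product end of the path. The full step has a reaction energy of -83.8 kcal/mol in electronic energy between the minima at the two ends of the path at B3LYP-D3(BJ)/def2-SVP in the gas phase. For steps of this kind the more reliable ωB97M-V/def2-TZVP puts the reaction energy about 8 kcal/mol lower than B3LYP-D3(BJ)/def2-SVP does, which would make it about -92 kcal/mol for this step.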